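Student's question: when `C[C@H:2]1[CH:5]=[C:3](C2CC2)[CH2:6][C:1]1=[O:9]>>C/[CH:2]=[CH:5]/[C:3](C1CC1)=[CH2:6].[C-:1]#[O+:9]` runs from left to right, which bonds change, how high is the climb, and where along the way does the transition state stand?

Good question, and the drawing alone takes us quite some way, so keep the labels in front of you. The ring has five atoms. C1 is the carbonyl carbon, with O9 on it. One neighbour of C1 is C2, which carries a methyl group and one hydrogen. The other neighbour of C1 is C6, a plain methylene. Going on round the ring from C2 we meet C5, which holds one hydrogen and is joined by the ring's double bond to C3. C3 carries the cyclopropyl group and is bonded to C6, and C6 brings us back to C1. So the methyl group sits on a carbon bonded to C1, while the cyclopropyl group sits on C3, which is bonded to C6 and not to C1.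

Now look at the right-hand side. One molecule has become two, `[CH2:6]=[C:3](/[CH:5]=[CH:2]/C)C1CC1` and `[C-:1]#[O+:9]`. The second of these is C1 with O9 and nothing else, so C2-C1 and C6-C1 both break. The first keeps the chain C2, C5, C3, C6. Count the hydrogens on those four carbons and you find the same numbers on both sides of the arrow, so no hydrogen moves. The methyl and cyclopropyl groups come through as drawn as well. What does change is the pattern of multiple bonds: C2-C5 rises to a double bond, C3-C6 rises to a double bond, C5-C3 drops to a single bond, and C1-O9 rises to a triple bond.

The step drawn here, read from left to right, is a cheletropic loss of carbon monoxide from a cyclic ketone to a diene.

What would one expect from these structures alone? The forecaster reasoned that C2-C1 and C6-C1 would be ordinary carbon-carbon single bonds, so the step should need thermal energy. The forecaster expected the two bonds to differ. The forecaster reasoned that stretching C2-C1 would develop allylic character over C2, C5 and C3. It expected the methyl group on C2 to help there, and it thought that C6-C1 should lengthen behind C2-C1. The forecaster argued that both bonds should be weakened before C1-O9 could contract toward a triple bond, so the transition state should lie roughly midway between the two ends. The forecaster expected one stage, with no intermediate and no shoulder on the way.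

Now we can walk along the path itself, and two conventions come with it. Barriers are counted from the minimum at the reactant end of the path; unless something else is named they are given in electronic energy, in the gas phase, at B3LYP-D3(BJ)/def2-SVP. For the bonds, the bond orders are of Wiberg's kind, in the IAO basis and the charges are IAO charges.

Keep your eye on the two ring bonds at C1 as we go. Our opening stop gives their lengths and orders: at 1% of the stretch of the path in which the bonds change the electronic energy at B3LYP-D3(BJ)/def2-SVP in the gas phase is 19.2 kcal/mol above the minimum at the reactant end of the path, with C2-C1 at 1.62 Å (bond order 0.89), C6-C1 at 1.56 Å (0.92).

Where does the transition state lie? The transition state comes at 52% of the stretch of the path in which the bonds change. Go there and look at the same two bonds, the ones that tie C1 into the ring: at 52% of the stretch of the path in which the bonds change the electronic energy at B3LYP-D3(BJ)/def2-SVP in the gas phase is 52.8 kcal/mol above the minimum at the reactant end of the path, with C2-C1 at 2.16 Å (bond order 0.38), C6-C1 at 2.08 Å (0.43).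

The point at 52% of that stretch is not the path's end: its energy stands 24.1 kcal/mol above the minimum at the product end of the path. The step as drawn carries a 28.7 kcal/mol reaction energy in electronic energy between the minima at the two ends of the path at B3LYP-D3(BJ)/def2-SVP in the gas phase.

How high is the transition state? For the whole climb the calculation finds a barrier of 52.8 kcal/mol in electronic energy above the minimum at the reactant end of the path at B3LYP-D3(BJ)/def2-SVP in the gas phase. Beside it stands a barrier of 55.4 kcal/mol in electronic energy above the minimum at the reactant end of the path at ωB97M-V/def2-TZVP//B3LYP-D3(BJ)/def2-SVP in the gas phase. On the height, the blind forecast of 47.0 kcal/mol for the barrier in electronic energy above the minimum at the reactant end of the path at B3LYP-D3(BJ)/def2-SVP in the gas phase came out 5.8 kcal/mol too low. The blind forecast that the transition state would be central holds: judged by how far the bond changes have come, the transition state is central.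

Do the two ring bonds change one after the other? C2-C1 reaches half of its change at 46% of the stretch of the path in which the bonds change, and C6-C1 reaches half of its change at 49% of that stretch. At the transition state, C2-C1 and C6-C1 are about equally far along. Concerning the sequence, the blind forecast that C2-C1 would change before C6-C1 along the path stays open: the calculation does not settle it. As for the shape of the path, the forecast that the path would run in one stage holds: along the path the bonds change in one stage.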